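The question is how high the barrier of the step `C[CH2:2][C:6](=O)ON.C[NH:1]C>>C[N:1](C)[CH2:2]C.NO[CH:6]=O` lies, and what each level of theory gives for it. C6-H1 forms and C2-N1 forms, while N1-H1 breaks and C2-C6 breaks. In `C[CH2:2][C:6](=O)ON`, C2 is the methylene carbon of the ethyl group and is bonded to the carbonyl carbon C6, whose single-bonded oxygen carries an amino group. In `C[NH:1]C`, N1 holds two methyl groups and the hydrogen H1. The ethyl group and H1 change places: H1 ends on C6, giving `NO[CH:6]=O`, and the ethyl group ends on N1, giving `C[CH2:2][N:1](C)C`. The carbonyl oxygen and the oxygen-bound amino group take no part in the bond changes. At the saddle point the reacting atoms N1, H1, C6 and C2 form a ring of four atoms. The saddle point and the minima on both sides were optimised at B3LYP-D3(BJ)/def2-SVP, and every other level here is a single point on those geometries.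

Two questions are open. How high is the saddle point above the separated molecules, and how large is the reaction energy? What does each further level give for these two quantities? Barriers are counted from the separated molecules; unless something else is named they are given in electronic energy, in the gas phase, at B3LYP-D3(BJ)/def2-SVP. Starting from the level of the geometries, the calculation gives a barrier in electronic energy above the separated molecules at B3LYP-D3(BJ)/def2-SVP in the gas phase that comes to 88.1 kcal/mol. The step carries a reaction energy of 9.8 kcal/mol in electronic energy between the separate, relaxed molecules of the two sides at B3LYP-D3(BJ)/def2-SVP in the gas phase.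

What does B3LYP/def2-SVP give on the same geometries, with the same basis set and the dispersion term left out? That single point returns a barrier in electronic energy above the separated molecules at B3LYP/def2-SVP//B3LYP-D3(BJ)/def2-SVP in the gas phase that comes to 94.2 kcal/mol. It also returns a reaction energy of 10.8 kcal/mol in electronic energy between the separate, relaxed molecules of the two sides at B3LYP/def2-SVP//B3LYP-D3(BJ)/def2-SVP in the gas phase. At B3LYP-D3(BJ)/def2-SVP, in electronic energy, the D3(BJ) dispersion term lowers the barrier, counted from the separated molecules, by 6.0 kcal/mol.

What does ωB97M-V/def2-TZVP give, with its other method and other basis set? That single point yields a barrier in electronic energy above the separated molecules at ωB97M-V/def2-TZVP//B3LYP-D3(BJ)/def2-SVP in the gas phase that comes to 95.6 kcal/mol. The step then carries a reaction energy of 10.6 kcal/mol in electronic energy between the separate, relaxed molecules of the two sides at ωB97M-V/def2-TZVP//B3LYP-D3(BJ)/def2-SVP in the gas phase. Set against B3LYP-D3(BJ)/def2-SVP, ωB97M-V/def2-TZVP//B3LYP-D3(BJ)/def2-SVP raises the barrier, counted from the separated molecules, by 7.5 kcal/mol, both in electronic energy in the gas phase.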